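Let me start with what is drawn. The reaction is `[CH:7]#[N+:9][S-:1].C/[N:2]=[CH:4]/CCC#N>>C[N:2]1[CH:7]=[N:9][S:1][C@@H:4]1CCC#N`. One molecule is a three-atom chain: C7 is triple-bonded to N9, and N9 is bonded to S1, with a positive charge on N9 and a negative charge on S1. In the other molecule, N2 carries a methyl group and is double-bonded to C4. C4 carries a hydrogen and a chain that ends in a cyano group. Two bonds form: C7-N2 and S1-C4. N2-C4 drops to a single bond. C7-N9 ends as a double bond. The product `CN1C=NS[C@@H]1CCC#N` has a five-membered ring, and the formal charges are gone.

Now the one change. In the hydrogen member, C7 carries a hydrogen. In the difluoromethyl member, with `FC(F)[C:7]#[N+:9][S-:1]`, C7 carries a difluoromethyl group. The rest stays as drawn. The varied group sits directly on an atom that gains a bond.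

I have three questions. What happens to the barrier? What happens at C7-N2, the new bond at the changed carbon? And what happens at S1-C4, at the other end of the chain?

I take the barrier now, and I fix one convention for it: unless the sentence names something else, read every energy as electronic energy at ωB97M-V/def2-TZVP on geometries from B3LYP-D3(BJ)/def2-SVP in the gas phase and every barrier as measured from the separated molecules. In the calculation, going from the hydrogen member to the difluoromethyl member lowers the barrier in electronic energy above the separated molecules at ωB97M-V/def2-TZVP//B3LYP-D3(BJ)/def2-SVP in the gas phase by 5.4 kcal/mol, from 4.5 kcal/mol to -0.9 kcal/mol.

On to the two transition states. I begin at the changed carbon. How long is C7-N2 in each member? C7-N2 at the transition state of the difluoromethyl member, 2.03 Å, is shorter than that bond at the transition state of the hydrogen member, 2.11 Å.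

Next I want S1-C4, and I take the full pair of distances for it. The optimised structures show lengths of 2.11 Å for C7-N2 and 2.91 Å for S1-C4 at the transition state of the hydrogen member and lengths of 2.03 Å for C7-N2 and 2.94 Å for S1-C4 at the transition state of the difluoromethyl member. I also want the progress of the new bonds, and for that bond orders are Wiberg bond orders in the IAO basis, at B3LYP-D3(BJ)/def2-SVP. Setting the members side by side, the two members are about the same in the S1-C4 distance and the mean share of their change in bond order that the two forming bonds have made, all at the transition state.

How evenly do the bonds change? The synchronicity at the transition state of the difluoromethyl member, 0.73, is smaller than that at the transition state of the hydrogen member, 0.82. Where on the path does the saddle point sit? The transition state is early in both members.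

Where does the step end? At the far side of the path, the reaction energy in electronic energy between the separate, relaxed molecules of the two sides at ωB97M-V/def2-TZVP//B3LYP-D3(BJ)/def2-SVP in the gas phase for the hydrogen member, -51.1 kcal/mol, is higher than that for the difluoromethyl member, -56.3 kcal/mol.

I also check the barrier with the energies from the geometry calculation. There, the barrier in electronic energy above the separated molecules at B3LYP-D3(BJ)/def2-SVP in the gas phase for the hydrogen member, 0.9 kcal/mol, is higher than that for the difluoromethyl member, -5.4 kcal/mol.

And the C7-N2 distance at the transition state: does it go along with the barrier?

In this pair the lower barrier in electronic energy above the separated molecules at ωB97M-V/def2-TZVP//B3LYP-D3(BJ)/def2-SVP in the gas phase goes with the shorter C7-N2 distance at the transition state.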